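Start at the reactant end of the path, where no bond has begun to change, and write the whole step down with its labels: `C[Si](C)(C)Cc1cc[c:9]([N:1]=[N+:3]=[N-:7])[n:8]c1>>C[Si](C)(C)Cc1cc[c:9]2[n:1][n:3][n:7][n:8]2c1`. As drawn, from left to right, this step is an azide-tetrazole ring closure.

As a synthetic chemist I read the starting material, `C[Si](C)(C)Cc1cc[c:9]([N:1]=[N+:3]=[N-:7])[n:8]c1`, as a pyridine carrying two substituents. Walk round its six-membered ring and you count five carbons and one nitrogen. That ring nitrogen is N8, and it carries no substituent. Its neighbour C9 carries the azide. The azide is a chain of three nitrogens: N1 sits on C9, N3 is the middle atom with the formal plus charge, and N7 is the end atom with the formal minus charge. N1 is joined to N3 by a double bond as drawn, and N3 is joined to N7 the same way. Trace the atoms N8, C9, N1, N3 and N7 in that order and you go from the ring nitrogen, through the carbon they share, out to the tip of the azide.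

The other substituent is a trimethylsilylmethyl group: a methylene carbon on the ring, joined to a silicon that bears three methyl groups. It sits on none of the reacting atoms. On the far side of N8 stands a ring carbon bearing a hydrogen, and the ring carbon beyond that one holds the silyl group through its methylene. The third neighbour of C9 is a ring carbon bearing a hydrogen.

Now the other end, `C[Si](C)(C)Cc1cc[c:9]2[n:1][n:3][n:7][n:8]2c1`. One new bond appears: N8-N7 forms, tying the tip of the azide to the ring nitrogen. No bond breaks anywhere in the step. C9-N1 gains double-bond character. The product has two fused rings, the original six-membered ring and a new five-membered ring made up of four nitrogens and one carbon. C9 and N8 belong to both rings, and N1, N3 and N7 are now ring atoms. The formal charges of the azide are gone from the product as drawn, and the trimethylsilylmethyl group stands on the same ring carbon as at the start.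

At B3LYP-D3(BJ)/def2-SVP in the gas phase: electronic energies, counted from the minimum at the reactant end of the path; a bond's progress is the share made of its change in Wiberg bond order between the path's two ends. The barrier comes to 20.4 kcal/mol, the reaction energy to +0.7 kcal/mol. The saddle point in numbers: N8-N7 1.98 Å (bond order 0.45). The 382 steps of its class, computed alike, have a median of 36% for how far the forming bond has come at the saddle point, and eight of ten lie between 23% and 39%; here it is 36%: this step lies inside that span. These steps split at their median reaction energy, +0.9 kcal/mol: the half with the lower reaction energies has its saddle points at a median of 25%, the other half at 38%: in this class the bonds have come less far at the saddle points of the steps with the lower reaction energies; this step is of the half with the lower reaction energies. The 87 classes computed alike, cut in three by their median reaction energies: in the most downhill third (-107.9 kcal/mol to -31.5 kcal/mol) the classes' saddle points lie at a median of 27%, in the middle third at 39%, in the third at the uphill end (-9.5 kcal/mol to +39.7 kcal/mol) at 51%; this step's class, at +0.9 kcal/mol, is of the last third; for related steps textbooks know this direction, the more downhill the earlier the saddle point, as the Hammond postulate. A next step of this step's class has 13 points to allow for around the class's median: eight of ten or more of its steps keep within that; less far the lower that next step's reaction energy. On the same geometries the more reliable ωB97M-V/def2-TZVP gives this step a reaction energy of -5.2 kcal/mol. In electronic energy the step is therefore downhill, not uphill. At ωB97M-V/def2-TZVP the median reaction energy for this step's class would be about -5 kcal/mol in place of +0.9 kcal/mol, so over half of the steps counted for it are downhill, not uphill.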